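Look at this drawing with me: `c1(OC[CH:9]=[CH2:6])[c:7]c2c(cc1OC)C[C@@]1([C@H]2c2c(cc(cc2)O)OC1)O>>c1c(OC)c2[c:7]([C@@H:9](CO2)[CH2:6])c2[C@@H]3c4ccc(O)cc4OC[C@]3(O)Cc12`. What sits on and next to the reacting atoms? C7 is a carbon of the benzene ring, and it carries no hydrogen. One neighbour of C7 bears the allyloxy group, and the other bears the ring-fusion carbon. Behind the oxygen of that allyloxy group comes a methylene, then C9, the inner alkene carbon, and then C6, the terminal methylene. Which bonds change? C9-C7 forms and C6-C9 becomes single. In the product C6 carries the unpaired electron. In kind, the step is a five-membered ring closure by an aryl radical on an allyl group.

What can you reason from the structures alone? The forecaster reasoned that a very reactive aryl radical would be consumed in a strongly exothermic step. That should mean an early transition state, with the forming bond long and slightly shortened by the tether. It reasoned that the singly occupied orbital would lie in the ring plane, so that the radical should add readily. The forecaster expected the barrier to be mainly the intrinsic cost of addition plus the distortion of the short tether.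

How long is the forming bond at the transition state? The computed structure shows C9-C7 measuring 2.27 Å in the transition state. The forecast of 2.28 Å for C9-C7 proved 0.01 Å too long. And the alkene bond? The reactant shows C6-C9 at 1.32 Å in the path's first minimum, and the saddle point shows C6-C9 of length 1.35 Å at the saddle point.

Now, what is the barrier? For the energies, the measure is gas-phase electronic energy, from the minimum at the start of the path. The neural network potential OrbMol v2 gave structures and energies. The climb comes out as a 3.9 kcal/mol barrier. The blind guess of 5.5 kcal/mol for the barrier came out 1.6 kcal/mol too high. The path was followed from a single initial conformer.

Where does the step finish? The product has C9-C7 of length 1.52 Å at the path's product end, alongside C6-C9 at 1.49 Å at the end of the path. For the whole step you get a reaction energy of -32.8 kcal/mol, from the first minimum to the last. The potential aims to copy ωB97M-V/def2-TZVPD.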